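I start with what the forecaster could see. It had the drawn structures, the list of bonds that change, the level and the medium. It had no number from any calculation. I keep that line sharp in my head.

The structures, then. The reactant is `O=CCOC=O`, with labels `O=C[CH2:5][O:1][CH:8]=[O:9]`. C5 carries H5 and is bonded to O1. O1 is bonded to C8. C8 carries H8 and is double-bonded to O9. The products are `[C-:8]#[O+:9]`, `[H][H]` and `O=C[CH:5]=[O:1]`. I read off what must happen. H5-H8 forms. C8-H8 breaks. C5-H5 breaks. O1-C8 breaks. C5-O1 rises to a double bond. Five of the six named atoms make a ring at the transition state, namely C5, H5, H8, C8 and O1. O9 stands outside that ring.

Now the forecaster's reasoning, kept brief. The forecaster reasoned that two hydrogens in a cramped, bent ring would be poor at building a partial bond to each other. It reasoned that breaking two carbon-hydrogen bonds that way should be among the costliest of such processes. The forecaster thought the ester carbon-oxygen bond, broken in the same event, would add to the cost. It expected part of that cost to be repaid by a stable carbon monoxide fragment and by conjugation with the neighbouring aldehyde group in the dialdehyde product. From this the forecaster concluded that the barrier would be high. On the geometry, the forecaster pictured the new bond between the hydrogens as almost complete, and it expected that bond to be only a touch longer than in the free molecule. It expected the bond from the alkyl carbon to its hydrogen to be stretched beyond its normal length. The forecaster judged that the bonding changes would be far gone at the saddle point, so it expected a late transition state.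

I move to the calculation and take the geometry first. I begin with the new bond. The optimised saddle point has an H5-H8 distance of 0.91 Å at the transition state, against an H5-H8 distance of 0.76 Å at the product end of the path. The blind forecast of 0.92 Å for H5-H8 at the transition state is 0.01 Å longer than the calculated value and counts as a hit.

Next bond. C5-H5 begins with a C5-H5 distance of 1.11 Å at the reactant end of the path. At the saddle point I find a C5-H5 distance of 1.64 Å at the transition state. For this length, the forecast of 1.50 Å for C5-H5 is 0.14 Å shorter than the calculated value and counts as a hit.

The other two breaking bonds complete the ring. The computed structure shows a C8-H8 distance of 1.56 Å and an O1-C8 distance of 1.88 Å. The saddle point carries a single imaginary frequency of 900i cm-1. I ask what moves in that mode. Of the stretching of the four forming and breaking bonds in the imaginary mode, C5-H5 makes up 43%, and of the stretching of the four forming and breaking bonds in the imaginary mode, C8-H8 makes up 37%.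

Now the energy. I fix the convention once: unless something else is named, an energy here is an electronic energy at ωB97M-V/def2-TZVP on geometries from B3LYP-D3(BJ)/def2-SVP in the gas phase, and a barrier is counted from the minimum at the reactant end of the path. The climb comes out as a 73.4 kcal/mol barrier in electronic energy above the minimum at the reactant end of the path at ωB97M-V/def2-TZVP//B3LYP-D3(BJ)/def2-SVP in the gas phase. On the height: the blind forecast of 73.0 kcal/mol for the barrier in electronic energy above the minimum at the reactant end of the path at ωB97M-V/def2-TZVP//B3LYP-D3(BJ)/def2-SVP in the gas phase lies 0.4 kcal/mol under the calculated value and counts as a hit.

One question is left. How far have the bonds come at the top? A word on the measures: charges are IAO charges and bond orders are Wiberg bond orders in the IAO basis, at B3LYP-D3(BJ)/def2-SVP. H5-H8 has covered 55% of the way to its product bond order at the transition state. C5-H5 has covered 68% of the way to its product bond order. C8-H8 and O1-C8 are about equally far along at the transition state. On average the four forming and breaking bonds stand at 62% of their change in bond order at the transition state. As to where the saddle point lies on the path, the blind forecast that the transition state would be late holds: the transition state is late.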